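`C[CH:2]=[CH2:8].[N-:7]=[N+:4]=[O:1]`

Look at the ring before anything else. The reacting atoms are C2, C8, O1, N4 and N7, and at the transition state they form a ring of five atoms. You can trace it through the labelled reaction: `C[CH:2]=[CH2:8].[N-:7]=[N+:4]=[O:1]>>C[CH:2]1[N:7]=[N:4][O:1][CH2:8]1`.

Who brings which atoms? The alkene `C[CH:2]=[CH2:8]` brings C2, the carbon that bears the methyl group, and C8, the methylene end. The three-atom partner `[N-:7]=[N+:4]=[O:1]` brings the terminal nitrogen N7 with its formal negative charge, the central nitrogen N4 with its formal positive charge, and the oxygen O1. In the product `C[CH:2]1[N:7]=[N:4][O:1][CH2:8]1` these five atoms make up a five-membered ring, and the formal charges are gone.

Now read off the bonds. C2-N7 forms, and it ties the terminal nitrogen to the carbon with the methyl group. C8-O1 forms, and it ties the oxygen to the methylene end. Inside the alkene, C2-C8 drops to a single bond. Inside the three-atom partner, O1-N4 drops to a single bond as well. That is all the drawing tells you.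

What is still open? Three things. Where on the path does the transition state lie? How high is it? And how long are the two new bonds when the system stands at the top, and again near the product end?

You need two conventions before any value makes sense. On bonding, the charges are IAO charges and the bond orders are of Wiberg's kind, in the IAO basis. On energies, energies are given in electronic energy at B3LYP-D3(BJ)/def2-SVP in the gas phase, unless something else is named, and a barrier is counted from the complex of the two partners.

Start with the shape of the path. Do the bonds change in separate episodes? In the calculation, along the path the bonds change in one stage. And where is the top? The computed path says that the transition state comes at 46% of the stretch of the path in which the bonds change, and judged by how far the bond changes have come, the transition state is central.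

Go to that point now and look at the two gaps that are closing, the one between carbon and nitrogen and the one between carbon and oxygen. There, 46% into the stretch of the path in which the bonds change, the electronic energy at B3LYP-D3(BJ)/def2-SVP in the gas phase stands at 27.1 kcal/mol above the complex of the two partners; C2-N7 is 2.01 Å long (bond order 0.43), C8-O1 is 2.07 Å long (0.35).

You may want a marker for each new bond on its own. For the bond to nitrogen, C2-N7 reaches half of its change at 50% of the stretch of the path in which the bonds change. For the bond to oxygen, C8-O1 reaches half of its change at 57% of that stretch.

How high is the top, then? The path's own level gives a barrier of 27.1 kcal/mol in electronic energy above the complex of the two partners at B3LYP-D3(BJ)/def2-SVP in the gas phase. On the same geometries, the second level gives a barrier of 31.2 kcal/mol in electronic energy above the complex of the two partners at ωB97M-V/def2-TZVP//B3LYP-D3(BJ)/def2-SVP in the gas phase.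

Now walk on to the product end of the stretch. What do you look at there? The same two distances and the same two bond orders, and also the energy relative to where you started. At that end, 98% into the stretch of the path in which the bonds change, the electronic energy at B3LYP-D3(BJ)/def2-SVP in the gas phase stands at 0.4 kcal/mol below the complex of the two partners; C2-N7 is 1.56 Å long (bond order 0.92), C8-O1 is 1.55 Å long (0.87).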